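A: Here is the step: `[H]/N=[C:8]([CH:6]=O)\[CH:2]=[N:3]\O>>N=[C:8]=[CH:2][N:3](O)[CH:6]=O`. On seeing these structures, the forecaster thought of a migrating formyl group. C6 would leave C8 and attach to N3, two atoms along the chain.

B: What would that demand of the transition state?

A: The forecaster pictured a ring of four atoms, C8, C2, N3 and C6, with the formyl carbon bridging the two ends. The forecaster reasoned that this bridge should suffer poor overlap at both termini, and that the migration would pay for it in energy.

B: Would anything help the migrating carbon?

A: The forecaster thought the carbonyl at C6 could accept the nitrogen lone pair during the transfer. That help was expected to go only some of the way.

B: And what would the product contribute?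

A: The forecaster judged the cumulated product to be less stable than the conjugated reactant. The forecaster concluded that the step should cost energy, and that the transition state would be late, close to the product. The forecaster expected a fairly short C6-N3 contact by then. C8-C6 should be stretched well beyond a normal single bond.

B: Then let us go through the calculation. How high is the climb?

A: Unless something else is named, an energy here is an electronic energy at M06-2X/def2-TZVP on geometries from B3LYP-D3(BJ)/def2-SVP in the gas phase, and a barrier is counted from the minimum at the reactant end of the path. The step faces a barrier in electronic energy above the minimum at the reactant end of the path at M06-2X/def2-TZVP//B3LYP-D3(BJ)/def2-SVP in the gas phase that comes to 60.4 kcal/mol. The blind forecast of 42.0 kcal/mol for the barrier in electronic energy above the minimum at the reactant end of the path at M06-2X/def2-TZVP//B3LYP-D3(BJ)/def2-SVP in the gas phase was 18.4 kcal/mol too low.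

B: What about the step as a whole?

A: For the overall change, the calculation has a 4.6 kcal/mol reaction energy in electronic energy between the minima at the two ends of the path at M06-2X/def2-TZVP//B3LYP-D3(BJ)/def2-SVP in the gas phase.

B: Does the path pause anywhere on the way?

A: The path runs in one stage.

B: Take C6-N3, the new bond.

A: The computed geometries have a C6-N3 distance of 1.36 Å at the product end of the path and a C6-N3 distance of 1.52 Å at the transition state. The forecast of 1.85 Å for C6-N3 was 0.33 Å too long.

B: And C8-C6, the bond that breaks?

A: Here the optimised structures give a C8-C6 distance of 1.52 Å at the reactant end of the path and a C8-C6 distance of 1.88 Å at the transition state. The forecast of 2.05 Å for C8-C6 was 0.17 Å too long. For the next question, by bond order is meant the Wiberg bond order in the IAO basis, by charge the IAO charge, at B3LYP-D3(BJ)/def2-SVP.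

B: How far have the bonds come at the saddle point?

A: The computed structure shows a C6-N3 bond order of 0.80 at the transition state and a C8-C6 bond order of 0.50. Beside them stand a C8-C2 bond order of 1.28 and a C2-N3 bond order of 1.42. C6-N3 stands at 65% of its change in bond order, and C8-C6 stands at 49% of its change in bond order. The two forming and breaking bonds have made 57% of their change in bond order on average. C6-N3 is further along than C8-C6 at the transition state.

B: What does that make of the position of the transition state along the path?

A: The blind forecast that the transition state would be late does not hold: the transition state is central.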